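How high is the barrier when one aromatic ring turns past its neighbour? You begin at the drawing, and you leave the energies for last. Both energies and geometries are those of OrbMol v2, a neural network potential. You find the bond that turns, you name what sits on each side of it, and you follow those atoms through the plane. Each shows the passage of two linked aromatic rings through a common plane.

Here is compound P: `C(=O)(c1c[n:1][c:7]2c(c1)n[n:5][n:6]2-[c:3]1[c:2](ccc[cH:8]1)F)OC`. A triazole fused to a pyridine forms its core, with a methyl ester on the pyridine ring, and a fluorophenyl ring hangs from N6 through the bond N6-C3. Which atoms flank that bond? Of the four atoms beside the axis of compound P, C7 belongs to a fused ring, N5 is bare, C2 bears a fluorine and C8 bears a hydrogen.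

Now compound Q: `C1N(CC[N:10]([c:9]2ccc(NCCNc3nc(c([N+](=O)[O-])cc3)N)[n:12][c:16]2-[c:11]2[c:14](F)cc(c[cH:15]2)F)C1=O)C`. Its central pyridine ring holds a difluorophenyl ring through the bond C16-C11 and a methyl piperazinone through the bond C9-N10, and further along that ring an ethylene chain leads to a nitro aminopyridine. What do you find on each side of the turning bond? Next to the axis of compound Q, C14 bears a fluorine, C15 bears a hydrogen, C9 bears a nitrogen substituent and N12 is bare.

Last comes compound R: `c1[cH:22][c:19]([c:23]([F:21])cc1)-[c:17]1[cH:18]cnc2OCC(N(Cc3cc(C(F)(F)F)cc(c3)C(F)(F)F)C[c:24]21)=O`. A pyridine ring fused to a lactam ring with an oxygen in it carries a fluorophenyl ring through the bond C19-C17, and the lactam nitrogen holds a benzyl group with trifluoromethyl groups on it. And its neighbours? Next to the axis of compound R, C24 belongs to a fused ring, C18 bears a hydrogen, C23 bears a fluorine and C22 bears a hydrogen.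

How do the three barriers rank? Follow each ring through the plane of its partner, and begin with the first drawing. At the top of the barrier C7 of compound P faces C8 and N5 faces C2. The twist about N6-C3 of compound P reads 0° at the top of the barrier, against about 55° in the starting form and about 55° in the final form. How tight does that passage get? At the top of the barrier, where C7 of compound P meets C8, N1···H8 is down to 2.21 Å. Counting starts at the first minimum, in gas-phase electronic energy. On that scale you read a barrier of 3.1 kcal/mol for compound P. One starting conformer of each molecule was followed. And where does the path finish? The end of compound P lies at 0.0 kcal/mol against the start, which counts as level. The potential aims to copy ωB97M-V with def2-TZVPD.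

You repeat the reading for the second drawing. Going through the plane brings C9 of compound Q past C15 and N12 past C14. The angle between the two ring planes of compound Q reads 7° at the top of the barrier, against about 55° in the starting form and about 55° in the final form. At the top of the barrier, where C9 of compound Q meets C15, N10···H15 is down to 2.14 Å. You now write down a barrier of 8.6 kcal/mol for compound Q. The end of compound Q lies 2.9 kcal/mol above the start. A single transition state was found in each molecule, and others may exist.

You repeat it once again for the third drawing. In the flat form of compound R C23 lines up with C18, and C22 with C24. At the top of the barrier the angle between the two ring planes of compound R comes to 9°; it is about 65° in the starting form and about 80° in the final form. Where C23 of compound R passes C18, the nearest approach is F21···H18 at 1.95 Å. Your last entry is a 17.2 kcal/mol barrier for compound R. The end of compound R lies 1.0 kcal/mol above the start. The molecules differ in more than the groups beside the axis.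

Now line up your three entries, and here is the order you came for. Ranked by rising barrier: compound P, compound Q, compound R.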